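Start with the drawing of `C[C@H:4]([CH2:2]C#N)[N+:5](C)(C)[O-:3]`. C4 carries a methyl group and N5, and N5 also carries two methyl groups and the oxide oxygen O3. N5 has a formal plus charge and O3 a formal minus charge. The neighbouring carbon C2 carries the cyano group and H2. The products are `C/[CH:4]=[CH:2]/C#N` and `C[N:5](C)[OH:3]`. To get there, H2-C2 breaks, H2-O3 forms, C4-N5 breaks and C2-C4 rises to a double bond.

From these structures one would expect O3 to be a strong internal base, poised by the short tether to pull H2 off C2. The forecaster reasoned that the cyano group would acidify H2 and spread the negative character developing at C2 into the nitrile. The methyl group on C4 should help slightly with the positive character developing there. The forecaster expected these effects to bring the barrier down from that of a plain alkyl case.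

For the overall step, the forecaster expected a moderately downhill result. Relief of the charge separation between N5 and O3 should count in its favour, along with a strong new H2-O3 bond and a double bond conjugated with the cyano group in the trans alkene. Against that should stand the loss of C4-N5 and H2-C2.

Now for the numbers. For what follows, unless something else is named, an energy here is an electronic energy at ωB97M-V/def2-TZVP on geometries from B3LYP-D3(BJ)/def2-SVP in the gas phase, and a barrier is counted from the reactant at its lowest located minimum. The calculation gives a 17.2 kcal/mol barrier in electronic energy above the reactant at its lowest located minimum at ωB97M-V/def2-TZVP//B3LYP-D3(BJ)/def2-SVP in the gas phase. Turning to the climb, the blind forecast of 22.0 kcal/mol for the barrier in electronic energy above the reactant at its lowest located minimum at ωB97M-V/def2-TZVP//B3LYP-D3(BJ)/def2-SVP in the gas phase lies 4.8 kcal/mol over the calculated value. The two separated products finish with a reaction energy in electronic energy between the separate, relaxed molecules of the two sides at ωB97M-V/def2-TZVP//B3LYP-D3(BJ)/def2-SVP in the gas phase that comes to 5.5 kcal/mol. The blind forecast of -10.0 kcal/mol for the reaction energy in electronic energy between the separate, relaxed molecules of the two sides at ωB97M-V/def2-TZVP//B3LYP-D3(BJ)/def2-SVP in the gas phase lies 15.5 kcal/mol under the calculated value.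

The path also has its own reactant end, a minimum that makes a starting point of its own. Counting from that end brings a 16.8 kcal/mol barrier in electronic energy above the minimum at the reactant end of the path at ωB97M-V/def2-TZVP//B3LYP-D3(BJ)/def2-SVP in the gas phase.

Next, keep every geometry and change only the method. The barrier in electronic energy above the reactant at its lowest located minimum in the gas phase, always with the saddle point and the minima on both sides as optimised at B3LYP-D3(BJ)/def2-SVP, comes to 12.3 kcal/mol at B3LYP-D3(BJ)/def2-SVP, 15.9 kcal/mol at B3LYP-D3(BJ)/6-31G(d), 16.7 kcal/mol at M06-2X/6-311+G(d,p), 17.0 kcal/mol at M06-2X/def2-TZVP and 17.2 kcal/mol at ωB97M-V/def2-TZVP. Taking the geometry's own level as the reference, in electronic energy in the gas phase, the change from B3LYP-D3(BJ)/def2-SVP to B3LYP-D3(BJ)/6-31G(d)//B3LYP-D3(BJ)/def2-SVP raises the barrier, counted from the reactant at its lowest located minimum, by 3.6 kcal/mol. In electronic energy in the gas phase, the change from B3LYP-D3(BJ)/def2-SVP to M06-2X/6-311+G(d,p)//B3LYP-D3(BJ)/def2-SVP raises the barrier, counted from the reactant at its lowest located minimum, by 4.4 kcal/mol. In electronic energy in the gas phase, the change from B3LYP-D3(BJ)/def2-SVP to M06-2X/def2-TZVP//B3LYP-D3(BJ)/def2-SVP raises the barrier, counted from the reactant at its lowest located minimum, by 4.6 kcal/mol.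

The continuum solvent models come last. Going from the gas phase to a conductor-like polarizable continuum model of acetonitrile at B3LYP-D3(BJ)/def2-SVP, in electronic energy, moves the barrier, counted from the reactant at its lowest located minimum, by 0.7 kcal/mol, which counts as about the same, and going from the gas phase to the SMD (solvation model based on density) continuum model of acetonitrile at B3LYP-D3(BJ)/def2-SVP, in electronic energy, moves the barrier, counted from the reactant at its lowest located minimum, by 0.9 kcal/mol, which counts as about the same. Going from the gas phase to a conductor-like polarizable continuum model of toluene at B3LYP-D3(BJ)/def2-SVP, in electronic energy, moves the barrier, counted from the reactant at its lowest located minimum, by 0.5 kcal/mol, which counts as about the same, and going from the gas phase to the SMD (solvation model based on density) continuum model of toluene at B3LYP-D3(BJ)/def2-SVP, in electronic energy, moves the barrier, counted from the reactant at its lowest located minimum, by 0.8 kcal/mol, which counts as about the same.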